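`CCC/[C:7](C)=[S+:8]/[O-:4].FC(F)(F)[C:2]#[CH:9]`

Which bonds change in the step drawn here, and what barrier does the step carry?

On C7 of the one reactant sit a propyl group and a methyl group; on C2 of the other sits a trifluoromethyl group, and its partner in the triple bond, C9, bears one hydrogen: `CCC/[C:7](C)=[S+:8]/[O-:4].FC(F)(F)[C:2]#[CH:9]>>CCC[C@:7]1(C)[S:8][O:4][C:2](C(F)(F)F)=[CH:9]1`. As drawn, from left to right, this step is a 1,3-dipolar cycloaddition of a sulfine (a thiocarbonyl oxide) to an alkyne.

The sulfine `CCC/[C:7](C)=[S+:8]/[O-:4]` is drawn with a carbon-sulfur double bond, C7-S8, and with O4 attached to S8. S8 carries a formal positive charge and O4 a formal negative charge. The chain C7, S8, O4 therefore has a carbon at one end and an oxygen at the other. The alkyne `[CH:9]#[C:2]C(F)(F)F` is terminal, with its triple bond between C2 and C9.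

Two bonds form. C7, the carbon end of the chain, bonds to C9, the alkyne carbon with the hydrogen: C7-C9 is a new bond. O4, the oxygen end of the chain, bonds to C2, the alkyne carbon with the trifluoromethyl group: O4-C2 is a new bond. In the same step, C7-S8 drops to a single bond and C9-C2 drops to a double bond. At the saddle point the reacting atoms C7, S8, O4, C2 and C9 form a ring of five atoms.

The product `CCC[C@@:7]1(C)[CH:9]=[C:2](C(F)(F)F)[O:4][S:8]1` contains a new five-membered ring of one sulfur, one oxygen and three carbons. C7 now bears four different substituents and is drawn with one defined configuration. The formal charges on S8 and O4 are gone.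

Barriers from the separated molecules, in electronic energy, in the gas phase, on geometries optimised at B3LYP-D3(BJ)/def2-SVP. From B3LYP-D3(BJ)/def2-SVP to B3LYP-D3(BJ)/def2-TZVP this step's barrier goes from 12.6 kcal/mol to 21.1 kcal/mol: by +8.5 kcal/mol. For that change the class's median is +8.2 kcal/mol over 511 steps computed alike; eight of ten lie between +6.9 kcal/mol and +9.8 kcal/mol; this step lies inside that span. The barrier at B3LYP-D3(BJ)/def2-SVP with the class's median added came within 1.6 kcal/mol of the barrier at B3LYP-D3(BJ)/def2-TZVP in eight of ten or more of these steps: allow for as much on a next step of the class. Held against this step: the sum, 20.8 kcal/mol, lies 0.3 kcal/mol from the barrier at B3LYP-D3(BJ)/def2-TZVP, 21.1 kcal/mol: inside the allowance.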